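I start at the reactant end, with the two partners as drawn. I write the step down: `COCc1cccc([C:8]#[N+:7][S-:6])c1.Cl[C:2]#[CH:5]>>COCc1cccc(-[c:8]2[n:7][s:6][cH:5][c:2]2Cl)c1`

The step drawn here, read from left to right, is a 1,3-dipolar cycloaddition of a nitrile sulfide to an alkyne.

I take the left partner first. C8 carries the benzene ring and a triple bond to N7. N7 bears the formal plus charge. S6 sits on N7 and bears the formal minus charge. A methoxymethyl group stands on the same benzene ring, meta to the carbon that carries C8.

Now the right partner. C2 carries the chlorine. C5 carries the hydrogen. A triple bond joins C2 and C5.

Next I turn to the product side. Two bonds form: C8-C2 and S6-C5. The drawn product holds a five-membered ring with one nitrogen and one sulfur. Walking round that ring, I meet C8, N7, S6, C5 and C2. The chlorine stays on C2. The hydrogen stays on C5. The benzene ring stays on C8. C8-N7 is drawn triple on the left and as a ring bond on the right. The same goes for C2-C5.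

The structures are settled, and I need my terms. The level is B3LYP-D3(BJ)/def2-SVP in the gas phase and the energies are given in electronic energy, unless something else is named; a barrier is counted from the complex of the two partners. The charges are IAO charges and the bond orders are of Wiberg's kind, in the IAO basis.

How far apart do C8 and C2 stand, and S6 and C5, near the start of the stretch? 3% into the stretch of the path in which the bonds change, the electronic energy at B3LYP-D3(BJ)/def2-SVP in the gas phase stands at 12.1 kcal/mol above the complex of the two partners; C8-C2 is 2.68 Å long (bond order 0.06), S6-C5 is 2.82 Å long (0.10).

Where does the transition state lie? The transition state comes at 22% of the stretch of the path in which the bonds change. Judged by how far the bond changes have come, the transition state is early.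

How high is the barrier? The calculation gives a 15.8 kcal/mol barrier in electronic energy above the complex of the two partners at B3LYP-D3(BJ)/def2-SVP in the gas phase. Beside it stands an 18.0 kcal/mol barrier in electronic energy above the complex of the two partners at ωB97M-V/def2-TZVP//B3LYP-D3(BJ)/def2-SVP in the gas phase.

I note that and move on. Along the path the bonds change in one stage.

How long are C8-C2 and S6-C5 on the other side of the barrier? 98% into the stretch of the path in which the bonds change, the electronic energy at B3LYP-D3(BJ)/def2-SVP in the gas phase stands at 64.3 kcal/mol below the complex of the two partners; C8-C2 is 1.48 Å long (bond order 1.15), S6-C5 is 1.89 Å long (1.11).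

The point at 98% of that stretch is not the path's end: its energy stands 11.7 kcal/mol above the minimum at the product end of the path.

The step as a whole has a reaction energy in electronic energy between the minima at the two ends of the path at B3LYP-D3(BJ)/def2-SVP in the gas phase that comes to -76.0 kcal/mol. This step's reaction energy is better taken from ωB97M-V/def2-TZVP, which on the same geometries gives -84.7 kcal/mol.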